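I start with the groups around the reacting atoms in `N#C[CH:8]=[CH2:2].C[N:1](O)[CH2:4][CH3:7]>>[CH2:7]=[CH2:4].C[N:1](O)[CH:8](C#N)[CH3:2]`. The cyano group sits on C8, and C2 is a methylene end joined to C8 by the double bond. N1 carries a methyl group and a hydroxyl group. Its third neighbour is C4, the methylene of an ethyl group. C7 is the methyl end of that ethyl group, and H7 is one of its hydrogens.

Now I read off the changes. H7 passes from C7 to C2: C7-H7 breaks and H7-C2 forms. N1 passes from C4 to C8: C4-N1 breaks and N1-C8 forms. C4-C7 rises to a double bond, and C8-C2 drops to a single bond. That leaves `[CH2:7]=[CH2:4]` and `[CH3:2][CH:8](C#N)[N:1](C)O`. At the saddle point, the reacting atoms N1, C4, C7, H7, C2 and C8 form a ring of six atoms.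

The saddle point and the minima on both sides were optimised at B3LYP-D3(BJ)/def2-SVP in gas phase. Every other level here is a single point on those structures. Two questions are open. How high is the barrier at each level? What reaction energy goes with it?

Unless something else is named, an energy here is an electronic energy at B3LYP-D3(BJ)/def2-SVP in the gas phase, and a barrier is counted from the separated molecules. I begin with the level of the geometry itself. The calculation finds a barrier in electronic energy above the separated molecules at B3LYP-D3(BJ)/def2-SVP in the gas phase that comes to 67.9 kcal/mol. Beside it stands a 3.6 kcal/mol reaction energy in electronic energy between the separate, relaxed molecules of the two sides at B3LYP-D3(BJ)/def2-SVP in the gas phase.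

I note both and move on to the next level. This one yields a barrier in electronic energy above the separated molecules at B3LYP/def2-SVP//B3LYP-D3(BJ)/def2-SVP in the gas phase that comes to 76.8 kcal/mol. Set against B3LYP-D3(BJ)/def2-SVP, B3LYP/def2-SVP//B3LYP-D3(BJ)/def2-SVP raises the barrier, counted from the separated molecules, by 8.9 kcal/mol, both in electronic energy in the gas phase. With it goes a 5.0 kcal/mol reaction energy in electronic energy between the separate, relaxed molecules of the two sides at B3LYP/def2-SVP//B3LYP-D3(BJ)/def2-SVP in the gas phase.

One level remains, with another functional and another basis set. Here I get a barrier in electronic energy above the separated molecules at ωB97M-V/def2-TZVP//B3LYP-D3(BJ)/def2-SVP in the gas phase that comes to 71.8 kcal/mol. Set against B3LYP-D3(BJ)/def2-SVP, ωB97M-V/def2-TZVP//B3LYP-D3(BJ)/def2-SVP raises the barrier, counted from the separated molecules, by 4.0 kcal/mol, both in electronic energy in the gas phase. The step closes with a 1.9 kcal/mol reaction energy in electronic energy between the separate, relaxed molecules of the two sides at ωB97M-V/def2-TZVP//B3LYP-D3(BJ)/def2-SVP in the gas phase.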